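`CS[C:5](=[S:3])[O:8][CH2:7][CH2:4]CC#N>>CS[C:5]([SH:3])=[O:8].N#CC[CH:4]=[CH2:7]`

`CS[C:5](=[S:3])[O:8][CH2:7][CH2:4]c1ccccc1F>>CS[C:5]([SH:3])=[O:8].Fc1ccccc1[CH:4]=[CH2:7]`

As drawn, from left to right, either reaction is a Chugaev elimination.

The single change between the two structures is the group on C4: the cyanomethyl member carries a cyanomethyl group there, the 2-fluorophenyl member a 2-fluorophenyl group. The rest of the two reactants is the same. Each is a xanthate, in which the thiocarbonyl carbon C5 holds a methylsulfanyl group, a double bond to S3 and a single bond to O8. O8 is joined to the methylene carbon C7, and C7 to C4, which holds H4. In both reactions H4-S3 forms, while H4-C4 and C7-O8 break. C4-C7 rises to a double bond, O8-C5 rises to a double bond, and C5-S3 drops to a single bond. The reacting atoms H4, S3, C5, O8, C7 and C4 form a ring of six atoms at the transition state. The varied group stands on C4, an atom that loses a bond, and lies outside that ring. In the cyanomethyl member a methylene carbon separates C4 from the cyano group; in the 2-fluorophenyl member a ring carbon is bonded to C4, and the fluorine stands on the ring carbon next to it. The products of both members are one shared molecule, with the former H4 on S3 and O8 as a carbonyl oxygen on C5, and a terminal alkene that retains the group on C4.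

No structure is optimised anew in the solvent model: the geometries are the gas-phase ones; the two barriers have the same kind of zero: the reactant at its lowest located minimum; the numbers compared are electronic energies at B3LYP-D3(BJ)/def2-SVP; at 1.0 kcal/mol or less a gap counts as too close to call. In the gas phase the barrier is 41.0 kcal/mol for the cyanomethyl member and 40.2 kcal/mol for the 2-fluorophenyl member: 0.8 kcal/mol apart, and so too close to call. The cyanomethyl member's barrier stands at 40.0 kcal/mol and the 2-fluorophenyl member's at 38.6 kcal/mol in a conductor-like polarizable continuum model of acetonitrile; between the two lies a gap of 1.4 kcal/mol, the 2-fluorophenyl member being the lower. From the gas phase to the conductor-like model of acetonitrile the cyanomethyl member's barrier moves by -1.0 kcal/mol and the 2-fluorophenyl member's by -1.6 kcal/mol; the 2-fluorophenyl member's barrier less the cyanomethyl member's makes a gap of -0.8 kcal/mol before the change and of -1.4 kcal/mol after, a move of 0.6 kcal/mol. Taking the counted pairs of the class together, 119 pairs of 134 reactions, a barrier's move has a median size of 1.5 kcal/mol, a gap's move one of 0.6 kcal/mol, and eight of ten gaps move by no more than 1.4 kcal/mol; of the 86 pairs with a called gap in the gas phase the order is the same in the conductor-like model of acetonitrile for 74, the other way round for none and too close to call for 12; the class's count takes in this pair too. When a further pair of the class is taken up, the gap in the conductor-like model of acetonitrile is estimated as the gap in the gas phase, plus or minus 1.4 kcal/mol in eight cases of ten; a single barrier is another matter: its median move, 1.5 kcal/mol, is at least twice the gap's, 0.6 kcal/mol; how true the continuum model is lies outside these numbers. Worked on this pair: a move of 0.6 kcal/mol, within the allowance of 1.4 kcal/mol; and an order that cannot be called in the gas phase is called in the conductor-like model of acetonitrile: the lower barrier is the 2-fluorophenyl member's.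

How often such an estimate holds was counted on some computed cases of the class; for further cases it may hold less often.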